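`C/[N+:6]([O-:1])=[CH:9]/c1ccc(F)cc1.C/[CH:8]=[CH:7]/[N+](=O)[O-]`

The bonds of this step change in a ring of five reacting atoms at the saddle point: O1, N6, C9, C8 and C7. The reaction as drawn is `C/[N+:6]([O-:1])=[CH:9]/c1ccc(F)cc1.C/[CH:8]=[CH:7]/[N+](=O)[O-]>>C[N:6]1[O:1][C@@H:7]([N+](=O)[O-])[C@H:8](C)[C@H:9]1c1ccc(F)cc1`.

As drawn, from left to right, this step is a 1,3-dipolar cycloaddition of a nitrone to an alkene.

What does the nitrone bring to that ring? `C/[N+:6]([O-:1])=[CH:9]/c1ccc(F)cc1` supplies three of the atoms. O1 is a singly bonded oxygen with a formal negative charge. N6 carries the formal positive charge and a methyl group, and a double bond joins it to C9. C9 bears one hydrogen and a phenyl ring with fluorine in the para position.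

What does the alkene bring? `C/[CH:8]=[CH:7]/[N+](=O)[O-]` supplies the other two atoms, C8 and C7, joined by a double bond. C7 bears one hydrogen and the nitro group. C8 bears one hydrogen and a methyl group. The saddle point is exo, with the nitro group as the reference group.

Which bonds change? Two bonds form between the molecules: C9-C8 joins the carbon of the nitrone to the methyl-bearing carbon of the alkene, and O1-C7 joins the oxygen to the nitro-bearing carbon. C9-N6 drops to a single bond, and C8-C7 drops to a single bond.

What is new in the product? `C[C@@H:8]1[C@@H:9](c2ccc(F)cc2)[N:6](C)[O:1][C@H:7]1[N+](=O)[O-]` has a saturated ring closed through the two new bonds, and N6 and O1 no longer carry formal charges. C7, C8 and C9 are now stereocentres, each with one hydrogen.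

Both barriers count from the separated molecules, at B3LYP-D3(BJ)/def2-SVP in the gas phase, with geometries and harmonic frequencies of that level; in this class two molecules meet at the saddle point.

A barrier with zero-point energy is the electronic barrier plus the change in the energy that vibrations retain at absolute zero.

This step's barrier is 10.9 kcal/mol in electronic energy and 12.2 kcal/mol with zero-point energy: a correction of +1.3 kcal/mol.

319 of this class's steps give a median correction of +1.6 kcal/mol; their middle four fifths span +1.2 kcal/mol to +1.9 kcal/mol; the step told here lies inside that range.

To estimate a further step of this class, add 1.6 kcal/mol to its electronic barrier and expect to be within 0.4 kcal/mol, as for at least four in five counted steps.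

For this step the sum is 12.5 kcal/mol, the computed barrier 12.2 kcal/mol: a gap of 0.3 kcal/mol, inside the margin.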